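How much does the barrier of this step differ from one level of theory to the next?

Let us begin with the drawing. The step as drawn is `CC(C)(C)Oc1cn[c:7]([N:2]=[N+:5]=[N-:8])[n:4]c1>>CC(C)(C)Oc1cn[c:7]2[n:2][n:5][n:8][n:4]2c1`. On the left, C7 belongs to a six-membered ring with two nitrogens, and it carries the azide chain of N2, N5 and N8. N4 is a ring nitrogen bonded directly to C7, and the second ring nitrogen is bonded to C7 on its other side. The tert-butoxy group stands on the ring carbon across from C7, and it is drawn alike on both sides.

As drawn, from left to right, this step is an azide-tetrazole ring closure.

N4-N8 forms, joining the end of the chain to the ring nitrogen. The product as drawn carries a five-membered ring fused to the six-membered one.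

The saddle point of this step and the minima on both sides were optimised at B3LYP-D3(BJ)/def2-SVP, and every other level is a single point on those structures. How high is the barrier there? What do the other levels give on the same structures? And what do they give for the reaction energy?

One convention comes before any energy: unless the sentence names something else, read every energy as electronic energy at B3LYP-D3(BJ)/def2-SVP in the gas phase and every barrier as measured from the reactant at its lowest located minimum. The calculation on the optimised structures gives a barrier of 24.9 kcal/mol at B3LYP-D3(BJ)/def2-SVP in the gas phase, in electronic energy, above the reactant at its lowest located minimum.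

Now the single points, one functional after another. The first of them gives the step a barrier of 25.4 kcal/mol at M06-2X/6-31G(d)//B3LYP-D3(BJ)/def2-SVP in the gas phase, in electronic energy, above the reactant at its lowest located minimum. One functional with two basis sets comes next, and with the first basis set the step has a barrier of 26.2 kcal/mol at ωB97X-D/def2-SVP//B3LYP-D3(BJ)/def2-SVP in the gas phase, in electronic energy, above the reactant at its lowest located minimum. With the second basis set the step has a barrier of 25.2 kcal/mol at ωB97X-D/6-311+G(d,p)//B3LYP-D3(BJ)/def2-SVP in the gas phase, in electronic energy, above the reactant at its lowest located minimum. The last single point brings another functional and another basis set, and there the step has a barrier of 24.2 kcal/mol at ωB97M-V/def2-TZVP//B3LYP-D3(BJ)/def2-SVP in the gas phase, in electronic energy, above the reactant at its lowest located minimum.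

Now the other end of the path, starting again from the optimised structures, which give a reaction energy of 6.0 kcal/mol at B3LYP-D3(BJ)/def2-SVP in the gas phase, in electronic energy, between the reactant and the product, each at its lowest located minimum. The first single point gives a reaction energy of 0.2 kcal/mol at M06-2X/6-31G(d)//B3LYP-D3(BJ)/def2-SVP in the gas phase, in electronic energy, between the reactant and the product, each at its lowest located minimum. The second brings a reaction energy of 2.3 kcal/mol at ωB97X-D/def2-SVP//B3LYP-D3(BJ)/def2-SVP in the gas phase, in electronic energy, between the reactant and the product, each at its lowest located minimum. From the third comes a reaction energy of 1.9 kcal/mol at ωB97X-D/6-311+G(d,p)//B3LYP-D3(BJ)/def2-SVP in the gas phase, in electronic energy, between the reactant and the product, each at its lowest located minimum. The fourth gives a reaction energy of 0.7 kcal/mol at ωB97M-V/def2-TZVP//B3LYP-D3(BJ)/def2-SVP in the gas phase, in electronic energy, between the reactant and the product, each at its lowest located minimum.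

That leaves your question itself, so set each single point beside the level of the geometry, in the same order. For the first, in electronic energy in the gas phase, the change from B3LYP-D3(BJ)/def2-SVP to M06-2X/6-31G(d)//B3LYP-D3(BJ)/def2-SVP moves the barrier, counted from the reactant at its lowest located minimum, by 0.5 kcal/mol: the two values count as about the same. For the second, in electronic energy in the gas phase, the change from B3LYP-D3(BJ)/def2-SVP to ωB97X-D/def2-SVP//B3LYP-D3(BJ)/def2-SVP raises the barrier, counted from the reactant at its lowest located minimum, by 1.3 kcal/mol. For the third, in electronic energy in the gas phase, the change from B3LYP-D3(BJ)/def2-SVP to ωB97X-D/6-311+G(d,p)//B3LYP-D3(BJ)/def2-SVP moves the barrier, counted from the reactant at its lowest located minimum, by 0.3 kcal/mol: the two values count as about the same. For the fourth, in electronic energy in the gas phase, the change from B3LYP-D3(BJ)/def2-SVP to ωB97M-V/def2-TZVP//B3LYP-D3(BJ)/def2-SVP moves the barrier, counted from the reactant at its lowest located minimum, by 0.7 kcal/mol: the two values count as about the same.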